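Two bonds have to be made in `C/[C:9](C1CC1)=[S+:7]\[O-:8].COC(=O)[CH:3]=[CH2:4]>>COC(=O)[C@H:3]1[C@:9](C)(C2CC2)[S:7][O:8][CH2:4]1`: C9-C3 and O8-C4. As drawn, from left to right, this step is a 1,3-dipolar cycloaddition of a sulfine (a thiocarbonyl oxide) to an alkene. This sulfine has two forms, and this step starts from the one with the larger group on carbon across from the oxygen; its barrier and reaction energy count from that form alone. The sulfine is a three-atom chain of C9, S7 and O8. C9 carries a methyl group and a cyclopropyl group and is double-bonded to S7, which has the formal positive charge; O8, on S7, has the formal negative charge. The alkene is methyl acrylate: C3 carries the methyl ester group and one hydrogen, and C4 is the methylene end. C9-C3 joins the sulfine carbon to the ester-bearing carbon, and O8-C4 ties the oxygen end of the sulfine to the methylene end. C9-S7 drops to a single bond, and C3-C4 drops to a single bond. The product has no formal charges, and its five-membered ring runs C3, C9, S7, O8, C4. C3 and C9 are stereocentres in it, and C9 bears the methyl group, the cyclopropyl group, S7 and C3. The geometries are those optimised in the gas phase, and a solvent model enters by single-point energies on them; barriers are told in electronic energy, at B3LYP-D3(BJ)/def2-SVP; each barrier stands above the separated molecules. The transition state computed for this step is the exo one. The barrier of this step is 8.9 kcal/mol in the gas phase, 12.1 kcal/mol in a conductor-like polarizable continuum model of acetonitrile, a shift of +3.2 kcal/mol with the change of medium. Across the 492 steps counted in this class, the median of the shifts is +2.5 kcal/mol, and +1.2 kcal/mol to +3.6 kcal/mol is the span of eight in ten; this step belongs to those counted and lies within that span. As for a further step of this class, the barrier in the gas phase plus 2.5 kcal/mol serves as the estimate of the one in the conductor-like model of acetonitrile; the margin that goes with the estimate is 1.3 kcal/mol (so far does the span reach from its median); the margin speaks of the shift alone and leaves open whether the continuum model is right; with 1.3 kcal/mol of margin on 2.5 kcal/mol, eight cases of ten share the sign of the shift, while its size runs from +1.2 kcal/mol to +3.6 kcal/mol. For the step at hand, 8.9 kcal/mol plus 2.5 kcal/mol gives 11.4 kcal/mol; the calculation in the conductor-like model of acetonitrile gives 12.1 kcal/mol; the two lie 0.7 kcal/mol apart, inside the margin; the barrier in the gas phase, left as it is, lies 3.2 kcal/mol from the value computed in the conductor-like model of acetonitrile. A basis as small as def2-SVP describes oxidised sulfur poorly. With the geometries unchanged, a better level, ωB97M-V/def2-TZVP, gives this step a gas-phase barrier of 20.6 kcal/mol.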